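First look at `c12ccc(NC[C:4]#[CH:9])cc2nc(c(n1)C)-c1ccc(Cl)cc1.c1(OC)ccc(cc1)[N:7]=[N+:8]=[N-:5]>>n1c2c(nc(c1C)-c1ccc(cc1)Cl)cc(cc2)NC[c:4]1[cH:9][n:7]([n:8][n:5]1)-c1ccc(OC)cc1`: the forecaster judged the alkyne to be essentially unactivated. The forecaster reasoned that the methylene group would insulate it from the amino nitrogen and the quinoxaline ring. It reasoned that the remote chloroaryl and quinoxaline groups should have little direct electronic effect at the transition state. The para-methoxy group should make the azide slightly richer in electrons, but that should not change the barrier much. The forecaster thought that the cost would come mainly from bending the azide and the alkyne out of linearity. The forecaster reasoned that two large aromatic partners lying together would gain stabilisation from their contact. It expected the more constrained transition state to keep only part of that gain, which should raise the barrier.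

For the two forming bonds, the forecaster judged the terminal nitrogen N5 to be unhindered and substantially nucleophilic. The forecaster reasoned that C4-N5 should be the shorter bond, even with the substituent on C4. The forecaster reasoned that N7 would be less available because its lone pair and substituent would be tied up with the ring and the azide bending, so C9-N7 should be the longer bond.

Now my own reading of the drawing. C9 carries the alkyne hydrogen, C4 carries the methylene group, N7 carries the anisyl ring, and N8 stands between N7 and N5. The reaction is a cycloaddition of an azide to a terminal alkyne that gives the 1,4-triazole. C9-N7 and C4-N5 form, and in the product the five atoms C9, C4, N5, N8 and N7 make up the triazole ring.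

The source of the energies and structures is OrbMol v2 (a neural network potential). The potential approximates ωB97M-V/def2-TZVPD. A small network taught on similar steps at the potential's target DFT level corrected geometries and energies alike. On the energetics, counting starts at the complex of the two partners, with gas-phase electronic energy. The climb to the transition state comes to a barrier of 24.7 kcal/mol. The blind forecast of 23.0 kcal/mol for the barrier came out 1.7 kcal/mol too low. Next comes a reaction energy of -63.3 kcal/mol from start to end of the path. One arrangement and conformer of the partners was followed, and a lower one is not ruled out.

On to the bonds themselves: the charges and the Wiberg bond orders were taken from GFN2-xTB. The saddle point has a C9-C4 bond order of 2.57 at the saddle, and the azide chain there shows an N7-N8 bond order of 1.42 and an N8-N5 bond order of 2.09. The two forming bonds stand at a C9-N7 bond order of 0.26 and a C4-N5 bond order of 0.28.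

For comparison, the product has C9-N7 measuring 1.35 Å in the path's last minimum and a C4-N5 distance of 1.36 Å at the end of the path.

Back at the saddle point, the optimised structure shows a C9-N7 distance of 2.11 Å at the saddle point, and the guess of 2.21 Å for C9-N7 came out 0.10 Å too long. For the other forming bond, the computation returns a C4-N5 separation of 2.14 Å at the transition state, and the forecast of 2.07 Å for C4-N5 came out 0.07 Å too short.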